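`[H]/N=[CH:5]/[C:7](=C)C.N[OH:9]`

C5 is an imine carbon with one hydrogen of its own, and the imine nitrogen bears a hydrogen too. Next to it stands C7, which bears a methyl group and a double bond to a methylene end. In the partner, hydroxylamine, O9 bears H9 and an amino group. The reaction as drawn is `[H]/N=[CH:5]/[C:7](=C)C.N[OH:9]>>C=[CH:7]C.[H]/N=[CH:5]/[O:9]N`.

Sorted by what happens to the bonds, this step stands with steps that start from two molecules, from a public data set, recomputed alike, in which likewise a carbon-hydrogen bond forms, a carbon-oxygen bond forms, a carbon-carbon bond breaks and a hydrogen-oxygen bond breaks. For the class it counts which bonds change and which of them share an atom, nothing else in the molecules; no member has more than 10 non-hydrogen atoms.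

Which bonds change? Two bonds break: C7-C5, the single bond that joins the imine carbon to the alkene carbon, and O9-H9 in the hydroxylamine. Two bonds form: C7-H9 and C5-O9.

What do the reacting atoms make at the saddle point? C5, C7, H9 and O9 form a ring of four atoms, in which C7 stands between C5 and H9, and O9 between H9 and C5.

What comes out? The new C7-H9 bond gives propene, `C=CC`. The new C5-O9 bond gives `[H]/N=C/ON`, whose imine carbon now bears an aminooxy group in the place of the alkene carbon.

Counted from the separated molecules: electronic energies, gas phase, geometries from B3LYP-D3(BJ)/def2-SVP throughout. From B3LYP-D3(BJ)/def2-SVP to ωB97M-V/def2-TZVP this step's barrier goes from 72.0 kcal/mol to 80.8 kcal/mol: by +8.8 kcal/mol. In its class, 69 steps computed alike, the same change comes to +8.8 kcal/mol in the median and to between +6.8 kcal/mol and +10.3 kcal/mol in eight of ten: this step lies inside that span. The barrier at ωB97M-V/def2-TZVP of a next step computed alike is estimated by its barrier at B3LYP-D3(BJ)/def2-SVP with the class's median added, give or take 2.0 kcal/mol: it held in eight of ten or more of these steps. Taken as it is, this step's barrier at B3LYP-D3(BJ)/def2-SVP misses the one at ωB97M-V/def2-TZVP by 8.8 kcal/mol; adding the median gives 80.8 kcal/mol and leaves 0.0 kcal/mol: within the allowance. This step is one of the 69 steps counted.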